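Start with the groups on the reacting atoms in this step: `FC(F)(F)[C:5]([CH:6]=[CH2:4])=[CH2:7].C[C:1]#[C:9]C#N>>C[C:1]1=[C:9](C#N)[CH2:7][C:5](C(F)(F)F)=[CH:6][CH2:4]1`. C4 and C7 are the methylene ends of the diene, and C5, right next to C7, carries the trifluoromethyl group. On the other partner, C1 carries a methyl group and C9 carries the cyano group. Two new bonds form, C4-C1 and C7-C9. C6-C5 rises to a double bond, while C4-C6 and C5-C7 drop to single bonds.

As drawn, from left to right, this step is a Diels-Alder reaction with an alkyne as the dienophile.

What would you expect from the structures alone? The forecaster reasoned that the trifluoromethyl group would make the diene a poorer partner. It reasoned that the cyano group should activate the alkyne strongly, and that the methyl group would counteract this mildly. Alkynes should also be somewhat less reactive than the matching alkenes. The forecaster expected a barrier above that of an activated alkene cycloaddition, though one within reach. And the energy of the whole step? The forecaster reasoned that one alkyne pi bond and two alkene pi bonds would give way to two sigma bonds. It expected a greater energy release than with an alkene dienophile, and it reasoned that the triple bond would relax into a substituted alkene.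

So how high is the barrier? The setting, unless another is named: electronic energy, ωB97M-V/def2-TZVP//B3LYP-D3(BJ)/def2-SVP, the gas phase, with a barrier measured from the separated molecules. The calculation finds a barrier that comes to 21.7 kcal/mol in electronic energy above the separated molecules at ωB97M-V/def2-TZVP//B3LYP-D3(BJ)/def2-SVP in the gas phase. The blind forecast of 25.0 kcal/mol for the barrier in electronic energy above the separated molecules at ωB97M-V/def2-TZVP//B3LYP-D3(BJ)/def2-SVP in the gas phase came out 3.3 kcal/mol too high.

What comes on top of the bare electronic energy? Zero-point energy is the vibrational energy that a molecule keeps even at absolute zero. Including it, you reach a barrier that comes to 22.8 kcal/mol in electronic energy with zero-point energy above the separated molecules at ωB97M-V/def2-TZVP//B3LYP-D3(BJ)/def2-SVP in the gas phase. Enthalpy brings a barrier that comes to 22.3 kcal/mol in enthalpy above the separated molecules at ωB97M-V/def2-TZVP//B3LYP-D3(BJ)/def2-SVP in the gas phase. Free energy is the next rung, with a barrier that comes to 34.2 kcal/mol in free energy (harmonic, 1 atm) above the separated molecules at ωB97M-V/def2-TZVP//B3LYP-D3(BJ)/def2-SVP in the gas phase. Treating the low modes separately gives a barrier that comes to 35.2 kcal/mol in free energy (low modes after Grimme, 1 atm) above the separated molecules at ωB97M-V/def2-TZVP//B3LYP-D3(BJ)/def2-SVP in the gas phase. Now switch the standard state, and you meet a barrier that comes to 32.3 kcal/mol in free energy (harmonic, 1 M) above the separated molecules at ωB97M-V/def2-TZVP//B3LYP-D3(BJ)/def2-SVP in the gas phase. Make both switches and you have a barrier that comes to 33.3 kcal/mol in free energy (low modes after Grimme, 1 M) above the separated molecules at ωB97M-V/def2-TZVP//B3LYP-D3(BJ)/def2-SVP in the gas phase.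

From where is the barrier counted? A second starting point brings a barrier that comes to 25.3 kcal/mol in electronic energy above the complex of the two partners at ωB97M-V/def2-TZVP//B3LYP-D3(BJ)/def2-SVP in the gas phase.

Where does the step lead? The path ends with a -63.1 kcal/mol reaction energy in electronic energy between the minima at the two ends of the path at ωB97M-V/def2-TZVP//B3LYP-D3(BJ)/def2-SVP in the gas phase. The same path shows a -61.1 kcal/mol reaction energy in electronic energy between the minima at the two ends of the path at B3LYP-D3(BJ)/def2-SVP in the gas phase. The two sides also have a -66.7 kcal/mol reaction energy in electronic energy between the separate, relaxed molecules of the two sides at ωB97M-V/def2-TZVP//B3LYP-D3(BJ)/def2-SVP in the gas phase. As for the energy of the whole step, the blind forecast of -41.0 kcal/mol for the reaction energy in electronic energy between the separate, relaxed molecules of the two sides at ωB97M-V/def2-TZVP//B3LYP-D3(BJ)/def2-SVP in the gas phase came out 25.7 kcal/mol too high.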